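`Clc1ccc([C@@:2]23[CH:1]=[CH:7][C@@H:6]([CH:4]=[CH:9]2)[CH2:3][CH2:5]3)cc1`

Start with the drawing. Bridgehead C2 carries the chlorophenyl ring, with its chlorine para to C2, and bridgehead C6 carries only a hydrogen. C5 is bonded to C2 and C3 is bonded to C6, and C3 and C5 are joined to each other as a two-carbon bridge. C1-C7 and C4-C9 are the two double bonds of the cage. The reaction as drawn is `Clc1ccc([C@@:2]23[CH:1]=[CH:7][C@@H:6]([CH:4]=[CH:9]2)[CH2:3][CH2:5]3)cc1>>Clc1ccc(-[c:2]2[cH:1][cH:7][cH:6][cH:4][cH:9]2)cc1.[CH2:3]=[CH2:5]`.

The step drawn here, read from left to right, is a retro-Diels-Alder loss of an alkene from a bicyclooctadiene to an arene.

Reading the two sides against each other, C2-C5 and C6-C3 break. C3-C5 rises to a double bond, and C3 and C5 leave as ethylene. The ring through C1, C2, C9, C4, C6 and C7 ends up as the arene, still holding the chlorophenyl ring on C2.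

How hard should that be? The forecaster reasoned that much of the bond breaking would already be paid for at the saddle point. It expected the gain from the new ring to be only partly in hand there. The forecaster expected the chlorophenyl group and the opening of the cage to ease the climb somewhat. The forecaster argued that the new ring and the opened cage should outweigh the loss of two single bonds. The forecaster concluded that the overall reaction should run clearly downhill in electronic energy.

Now for a figure on the climb, and how it is counted: unless something else is named, an energy here is an electronic energy at ωB97M-V/def2-TZVP on geometries from B3LYP-D3(BJ)/def2-SVP in the gas phase, and a barrier is counted from the reactant at its lowest located minimum. The calculation finds a barrier in electronic energy above the reactant at its lowest located minimum at ωB97M-V/def2-TZVP//B3LYP-D3(BJ)/def2-SVP in the gas phase that comes to 33.8 kcal/mol. On the climb, the blind forecast of 36.0 kcal/mol for the barrier in electronic energy above the reactant at its lowest located minimum at ωB97M-V/def2-TZVP//B3LYP-D3(BJ)/def2-SVP in the gas phase lies 2.2 kcal/mol over the calculated value.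

A bare electronic energy is one of several ways to quote one saddle point, so the other kinds come one at a time. Zero-point energy comes in with a barrier in electronic energy with zero-point energy above the reactant at its lowest located minimum at ωB97M-V/def2-TZVP//B3LYP-D3(BJ)/def2-SVP in the gas phase that comes to 31.3 kcal/mol. The enthalpy of activation is the heat content of the saddle point minus that of the reactant. For this step the entry is a barrier in enthalpy above the reactant at its lowest located minimum at ωB97M-V/def2-TZVP//B3LYP-D3(BJ)/def2-SVP in the gas phase that comes to 31.7 kcal/mol. Free energy then stands as a barrier in free energy (harmonic, 1 atm) above the reactant at its lowest located minimum at ωB97M-V/def2-TZVP//B3LYP-D3(BJ)/def2-SVP in the gas phase that comes to 31.0 kcal/mol. With the low modes handled differently, the entry is a barrier in free energy (low modes after Grimme, 1 atm) above the reactant at its lowest located minimum at ωB97M-V/def2-TZVP//B3LYP-D3(BJ)/def2-SVP in the gas phase that comes to 31.0 kcal/mol. Switching the standard state gives a barrier in free energy (harmonic, 1 M) above the reactant at its lowest located minimum at ωB97M-V/def2-TZVP//B3LYP-D3(BJ)/def2-SVP in the gas phase that comes to 31.0 kcal/mol. With both of those choices made, the figure is a barrier in free energy (low modes after Grimme, 1 M) above the reactant at its lowest located minimum at ωB97M-V/def2-TZVP//B3LYP-D3(BJ)/def2-SVP in the gas phase that comes to 31.0 kcal/mol.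

The count can also start elsewhere. The path has a minimum of its own at its start, and that zero yields a barrier in electronic energy above the minimum at the reactant end of the path at ωB97M-V/def2-TZVP//B3LYP-D3(BJ)/def2-SVP in the gas phase that comes to 32.7 kcal/mol.

That leaves where the step leads. The path closes with a reaction energy in electronic energy between the minima at the two ends of the path at ωB97M-V/def2-TZVP//B3LYP-D3(BJ)/def2-SVP in the gas phase that comes to -6.6 kcal/mol. The geometry method alone has a reaction energy in electronic energy between the minima at the two ends of the path at B3LYP-D3(BJ)/def2-SVP in the gas phase that comes to -12.6 kcal/mol. The separated products show a reaction energy in electronic energy between the separate, relaxed molecules of the two sides at ωB97M-V/def2-TZVP//B3LYP-D3(BJ)/def2-SVP in the gas phase that comes to -1.9 kcal/mol. The blind forecast of -12.0 kcal/mol for the reaction energy in electronic energy between the separate, relaxed molecules of the two sides at ωB97M-V/def2-TZVP//B3LYP-D3(BJ)/def2-SVP in the gas phase lies 10.1 kcal/mol under the calculated value.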